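`N[C:1](=O)[N@H+:9]([O-:2])[CH3:8]`

Two bonds carry this step: C8-O2 forms and C8-N9 breaks. The methyl carbon C8 leaves the nitrogen N9 and ends up on the oxygen O2 that sits right next to it. The starting material is `N[C:1](=O)[N@H+:9]([O-:2])[CH3:8]`, the product `N[C:1](=O)[NH:9][O:2][CH3:8]`, and the whole change reads `N[C:1](=O)[N@H+:9]([O-:2])[CH3:8]>>N[C:1](=O)[NH:9][O:2][CH3:8]`.

As drawn, N9 in the starting material carries four substituents: the methyl group C8, a hydrogen, the oxygen O2 and the carbonyl carbon C1. It bears a formal positive charge, and O2 a formal negative one. In the product both formal charges are gone, O2 bridges N9 and C8, and N9 keeps its hydrogen and its link to C1. The carbonyl carbon also holds an amino group, which takes no part in the drawn change.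

The methyl group has to pass between two atoms that are themselves bonded to each other. How tightly is C8 held by either of them while it is in transit? In the starting geometry the optimised structure has C8-N9 measuring 1.49 Å at the reactant end of the path. At the top of the path the methyl carbon sits between its two partners, with C8-O2 at 1.88 Å and C8-N9 at 1.81 Å at the transition state. The bond it is heading for ends as C8-O2 measuring 1.42 Å at the product end of the path.

How much bonding is left in those stretched contacts? A word on the bookkeeping: the charges are IAO charges and the bond orders are of Wiberg's kind, in the IAO basis, at B3LYP-D3(BJ)/def2-SVP. On that scale the saddle point shows C8-N9 with a bond order of 0.49 at the transition state and C8-O2 with a bond order of 0.39. Counted as progress, C8-N9 has made 48% of its change in bond order, and C8-O2 has made 37% of its change in bond order. Where along the way from starting material to product does this structure lie? By the computed bond orders, the saddle point is central, and the path has a single stage.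

Where does the charge go while the methyl group moves? The nitrogen carries 0.11 e on N9 at the reactant end of the path and then -0.10 e on N9 at the transition state. For the oxygen the calculation finds -0.66 e on O2 at the reactant end of the path and -0.55 e on O2 at the transition state. The migrating carbon itself holds -0.29 e on C8 at the reactant end of the path and -0.13 e on C8 at the transition state.

Now the cost of it. For the energies, unless something else is named, an energy here is an electronic energy at ωB97M-V/def2-TZVP on geometries from B3LYP-D3(BJ)/def2-SVP in the gas phase, and a barrier is counted from the minimum at the reactant end of the path. Where does the step end? The product side comes out with a reaction energy of -14.3 kcal/mol in electronic energy between the minima at the two ends of the path at ωB97M-V/def2-TZVP//B3LYP-D3(BJ)/def2-SVP in the gas phase. And how high is the pass that the methyl group has to cross, and does the answer depend on the functional? Here, with the saddle point and the minima on both sides kept as optimised at B3LYP-D3(BJ)/def2-SVP, the barrier in electronic energy above the minimum at the reactant end of the path in the gas phase comes to 59.5 kcal/mol at B3LYP-D3(BJ)/def2-SVP, 62.2 kcal/mol at M06-2X/def2-TZVP and 60.0 kcal/mol at ωB97M-V/def2-TZVP.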